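What the forecaster could see: the two structures, the bonds that change, the level, the medium and what was being asked. What it could not see: any number of the calculation. These notes start where it started, with the drawing.

The step as drawn is `C[S:5][O:6][C:9]1([C:1]#[C:3]c2cccnc2)CCC1>>C[S@@:5](=[O:6])[C:3](c1cccnc1)=[C:1]=[C:9]1CCC1`. The step drawn here, read from left to right, is a [2,3]-sigmatropic rearrangement of a propargylic sulfenate to an allenyl sulfoxide.

Reading the left side: a methyl group sits on S5, S5 is joined to O6 by a single bond, and O6 is joined to C9. C9 is a member of a four-membered carbon ring and also carries the alkyne, whose carbons are C1 and C3, with C1 attached to C9. C3 bears a pyridine ring. On the right side, S5 sits on C3 and keeps its methyl group, O6 is bound to S5 alone, and C3, C1 and C9 form an allene whose end carbon C9 stays in the four-membered ring. So C3-S5 forms and C9-O6 breaks. O6-S5 rises to a double bond, and so does C1-C9. C3-C1 goes from a triple to a double bond in the drawing. S5, O6, C9, C1 and C3 make up the ring of five atoms at the transition state.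

The forecaster reasoned that sulfur is large and soft, so that C3-S5 should still be long at the transition state. It reasoned that a tertiary propargylic carbon should loosen C9-O6 early, and that this bond should be clearly stretched there. The forecaster argued that the pyridyl ring on C3 should help by conjugating with the new bond. It judged that turning a weak sulfur-oxygen single bond into a strong double bond should outweigh the cost of making the ring carbon C9 trigonal. The forecaster guessed a value for the barrier from that balance. It expected the bond changes to be roughly synchronous, and it concluded that the transition state should be central.

Now the optimised saddle point, sulfur side to begin with. The path ends with C3-S5 measuring 1.88 Å at the product end of the path, and the saddle point has C3-S5 measuring 2.27 Å at the transition state. The forecast of 2.35 Å for C3-S5 turned out 0.08 Å too long, which counts as a hit. On the oxygen side the path opens with C9-O6 measuring 1.43 Å at the reactant end of the path, and the optimised structure shows C9-O6 measuring 1.89 Å at the transition state. The forecast of 1.95 Å for C9-O6 turned out 0.06 Å too long, which counts as a hit. A single imaginary frequency of 301i cm-1 marks the saddle point, and the motion in it divides between the two bonds. C3-S5 makes up 22% of the stretching of the two forming and breaking bonds in the imaginary mode, while C9-O6 makes up 78% of the stretching of the two forming and breaking bonds in the imaginary mode.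

How far have the bonds come? By bond order is meant the Wiberg bond order in the IAO basis, by charge the IAO charge, at B3LYP-D3(BJ)/def2-SVP. The new bond and the old one carry a C3-S5 bond order of 0.41 at the transition state and a C9-O6 bond order of 0.45. Around the ring sit a C1-C9 bond order of 1.37, an O6-S5 bond order of 1.11 and a C3-C1 bond order of 2.21. C3-S5 stands at 54% of its change in bond order, and C9-O6 stands at 53% of its change in bond order. The two forming and breaking bonds have made 53% of their change in bond order on average. The blind forecast that the transition state would be central holds: the saddle point is central. At the transition state, C3-S5 and C9-O6 are about equally far along, with a synchronicity of 0.99 at the transition state. Along the path C3-S5 and C9-O6 change together, and the path runs in one stage.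

Charges on the sulfur-oxygen pair come next. The sulfur atom carries a charge of 0.32 e on S5 at the reactant end of the path and then a charge of 0.70 e on S5 at the transition state. The oxygen atom carries a charge of -0.50 e on O6 at the reactant end of the path and then a charge of -0.67 e on O6 at the transition state.

Last, the height of the step. Unless something else is named, barriers are counted from the reactant at its lowest located minimum and given in free energy (low modes after Grimme, 1 M), in the gas phase, at ωB97M-V/def2-TZVP//B3LYP-D3(BJ)/def2-SVP. For the whole step, the calculation has a 2.8 kcal/mol reaction energy between the reactant and the product, each at its lowest located minimum, in free energy (low modes after Grimme, 1 M) at ωB97M-V/def2-TZVP//B3LYP-D3(BJ)/def2-SVP in the gas phase. At this level the step is uphill, so the overall balance does not bear out the guess that the sulfur-oxygen double bond would outweigh the cost at C9. On the way over, the molecule faces a barrier that comes to 22.3 kcal/mol above the reactant at its lowest located minimum, in free energy (low modes after Grimme, 1 M) at ωB97M-V/def2-TZVP//B3LYP-D3(BJ)/def2-SVP in the gas phase. The blind forecast of 19.0 kcal/mol for the barrier in free energy (low modes after Grimme, 1 M) above the reactant at its lowest located minimum at ωB97M-V/def2-TZVP//B3LYP-D3(BJ)/def2-SVP in the gas phase turned out 3.3 kcal/mol too low. By experiment this kind of rearrangement runs downhill, even where a calculation makes it uphill: in solution, propargylic sulfenates as a rule turn wholly into the allenyl sulfoxides.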